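`O=c1o[cH:9][cH:3][cH:7][c:1]1F.CC(C)(C)[C:5]#[CH:4]>>CC(C)(C)[C:5]1=[CH:4][C@@H:9]2OC(=O)[C@@:1]1(F)[CH:7]=[CH:3]2`

`O=c1o[cH:9][cH:3][cH:7][c:1]1Cl.CC(C)(C)[C:5]#[CH:4]>>CC(C)(C)[C:5]1=[CH:4][C@@H:9]2OC(=O)[C@@:1]1(Cl)[CH:7]=[CH:3]2`

The two reactions drawn here belong to one class: read from left to right, each is a Diels-Alder reaction of a 2-pyrone with an alkyne.

The fluoro member and the chloro member share one alkyne and one ring skeleton. The alkyne is a terminal one: C4 carries a hydrogen and C5 carries a tert-butyl group. The other molecule is a six-membered pyrone ring, a cyclic ester, with the ring oxygen between the carbonyl carbon and C9. From C9 the ring runs on through C3 and C7 to C1, and C1 closes back to the carbonyl carbon. In both members two bonds form: C1-C5 and C9-C4. No bond breaks as drawn. C5-C4 goes from a triple bond to a double bond. C1-C7 drops to a single bond, C3-C9 drops to a single bond, and C7-C3 rises to a double bond. The one group that changes is the halogen on C1: fluorine in the fluoro member, chlorine in the chloro member. It sits directly on an atom that gains a bond. The products are bridged bicyclic lactones with C1 and C9 as bridgeheads, linked by three two-atom bridges: the ester unit, C7-C3 and C5-C4. The halogen stays on C1, and the tert-butyl group stays on C5, now bonded to C1.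

The numbers compared are electronic energies in the gas phase; no lower barrier is named where the two lie within 1.0 kcal/mol; both levels use one set of geometries, optimised at B3LYP-D3(BJ)/def2-SVP; for either member a barrier is the height above the separated molecules.

At M06-2X/def2-TZVP the calculation gives 22.5 kcal/mol for the fluoro member and 24.8 kcal/mol for the chloro member; between the two lies a gap of 2.3 kcal/mol, the fluoro member being the lower.

At ωB97M-V/def2-TZVP the barrier is 22.1 kcal/mol for the fluoro member and 24.4 kcal/mol for the chloro member; the gap is 2.3 kcal/mol, and the lower barrier is the fluoro member's.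

Going from M06-2X/def2-TZVP to ωB97M-V/def2-TZVP, the barrier of the fluoro member moves by -0.4 kcal/mol, that of the chloro member by -0.4 kcal/mol; the gap, the chloro member's barrier less the fluoro member's, stays at +2.3 kcal/mol: unchanged to the tenth.

Over 533 counted pairs, made of 315 reactions of this class, 0.5 kcal/mol is the median size of a barrier's move and 0.3 kcal/mol that of a gap's; eight of ten gaps move by 0.6 kcal/mol or less; among the 319 pairs with a called gap at M06-2X/def2-TZVP the order is the same at ωB97M-V/def2-TZVP for 273, the other way round for none and too close to call for 46; this pair is among those counted.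

If a further pair of this class is in question, the gap at M06-2X/def2-TZVP carries over to ωB97M-V/def2-TZVP as it is, within 0.6 kcal/mol in eight cases of ten; the barriers themselves move somewhat further: 0.5 kcal/mol in the median against 0.3 kcal/mol, less than twice as far; none of these numbers says how accurate either level is.

Worked on this pair: a move of 0.0 kcal/mol, within the allowance of 0.6 kcal/mol; the order of the two holds, with the fluoro member the lower at M06-2X/def2-TZVP as at ωB97M-V/def2-TZVP.

How often such an estimate holds was counted on some computed cases of the class; for further cases it may hold less often.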